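Before trusting any account of this reaction, look at what stands at the reactant end, where every bond is still as drawn. One partner is `N#C[C:6]#[N+:2][O-:7]`: C6 carries a cyano group and is triply bonded to N2, which bears a formal positive charge, and N2 is bonded to O7, which bears the negative one. The other partner is `CN(C)/[CH:8]=[CH:1]/C#N`: a double bond between C8 and C1, with a dimethylamino group on C8 and a cyano group on C1. The product is `CN(C)[C@H:8]1[O:7][N:2]=[C:6](C#N)[C@@H:1]1C#N`, a ring of five atoms as drawn.

What has to happen can be read from these structures. C6-C1 forms. O7-C8 forms. C6-N2 drops to a double bond, and C1-C8 drops to a single bond. The reacting atoms C6, N2, O7, C8 and C1 form a ring of five atoms at the transition state.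

That much is bookkeeping, and it leaves the real questions open. Do the two new bonds change side by side or one after the other? Where on the path does the transition state lie? How high is the barrier? And what is left to be done near the product end?

To speak of how far a bond has come, a yardstick is needed: the bond orders are of Wiberg's kind, in the IAO basis. To speak of heights, a convention is needed as well: what follows is electronic energy at B3LYP-D3(BJ)/def2-SVP in the gas phase wherever nothing else is named, with each barrier counted from the complex of the two partners.

Take the position of the saddle point: the transition state lies at 22% of the stretch of the path in which the bonds change. What does it cost to get there? For the path itself the calculation finds a barrier of 14.5 kcal/mol in electronic energy above the complex of the two partners at B3LYP-D3(BJ)/def2-SVP in the gas phase. A sceptic asks for a second opinion on the same geometry, and the single-point energy yields a barrier of 16.6 kcal/mol in electronic energy above the complex of the two partners at ωB97M-V/def2-TZVP//B3LYP-D3(BJ)/def2-SVP in the gas phase.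

Now walk on past the saddle point and watch both forming bonds, the carbon-carbon contact on one side of the ring and the oxygen-carbon contact on the other. What are their lengths and bond orders in the middle of the stretch? In the calculation, at 49% of the stretch of the path in which the bonds change the electronic energy at B3LYP-D3(BJ)/def2-SVP in the gas phase is 3.4 kcal/mol above the complex of the two partners, with C6-C1 at 1.74 Å (bond order 0.76), O7-C8 at 2.38 Å (0.27).

The question of sequence can be put directly. Which of the two new bonds changes before the other? As for the sequence, along the path C6-C1 changes before O7-C8.

What remains is the product end. The thing to look at there is the oxygen side of the ring, next to the carbon-carbon bond, and the energy relative to where the partners started. Close to the end, at 98% of the stretch of the path in which the bonds change the electronic energy at B3LYP-D3(BJ)/def2-SVP in the gas phase is 17.4 kcal/mol below the complex of the two partners, with C6-C1 at 1.53 Å (bond order 0.94), O7-C8 at 1.61 Å (0.72).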